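Let us put on the board what the forecaster saw: `n1[c:6](c(Cl)c(nc1-c1ccc(cn1)NC(=O)CCl)C)[O-:7].c1cc(ccc1F)[CH2:5][Br:8]>>[c:6]1(c(Cl)c(C)nc(-c2ccc(NC(CCl)=O)cn2)n1)[O:7][CH2:5]c1ccc(F)cc1.[Br-:8]`. What happens here is a substitution of halide by an aryloxide.

The forecaster thought first of O7 and the charge it carries. It reasoned that O7 would attack C5 from the back while bromide left from the opposite side. The forecaster judged this oxygen to be a weak nucleophile. It argued that the charge would be spread over the ring nitrogen and the pyrimidine. It reasoned that the neighbouring chlorine and the pyridyl substituent would weaken the oxygen further. That weakness should raise the barrier.

The forecaster expected the benzylic carbon to work in the opposite direction. It reasoned that the aromatic ring would stabilise a charge-bearing transition state. The para fluorine should count for little. The forecaster judged bromide to be a very good leaving group, and it expected this to help. It assumed that the two partners would begin bound by electrostatic attraction. It reasoned that some of that attraction would be given up at the collinear arrangement, and that the loss of soft modes would add a little free energy. The forecaster weighed these effects and concluded with one figure for the barrier. The forecaster then pictured a somewhat loose arrangement at C5. It expected C5-Br8 to stretch, and it expected O7-C5 to be partly formed.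

We leave the forecast there and turn to the calculation. The source of both geometries and energies is OrbMol v2, a neural network potential. We need one convention before any energy: values are gas-phase free energy (298 K and 1 atm, Grimme's treatment of low modes), counted from the partners' complex, unless said otherwise.

How high is the step? The calculation puts it at a barrier of 17.7 kcal/mol. The blind guess of 15.0 kcal/mol for the barrier lies 2.7 kcal/mol under the calculated value. The barrier is that of one initial conformer.

What does the transition state look like? Around C5 the computed structure shows an angle O7-C5-Br8 of 165° in the transition state. The charges and the Wiberg bond orders were computed with GFN2-xTB. For the two bonds at C5 we write down a bond order of 0.38 for O7-C5 at the saddle and a bond order of 0.37 for C5-Br8. The bond from the ring to the oxygen, C6-O7, has a bond order of 1.32 for C6-O7. Now we look at the two partners. The aryloxide has given up charge at the transition state, and the fluorobenzyl bromide has taken up charge at the saddle point.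

That leaves the distances on the board. For the bond that breaks we set two pictures side by side: C5-Br8 measuring 1.98 Å at the path's start, and C5-Br8 measuring 2.64 Å at the transition state. The forecast of 2.40 Å for C5-Br8 is 0.24 Å shorter than the calculated value. For the bond that forms, the two pictures are O7-C5 measuring 1.45 Å at the product end and O7-C5 measuring 1.93 Å at the saddle. The guess of 2.00 Å for O7-C5 is 0.07 Å longer than the calculated value. The potential stands in for ωB97M-V in def2-TZVPD.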